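A forecaster shown only the structures, the bonds that change, the level and the medium can see which atoms are joined and what has to come apart; it sees no energy, no length and no bond order of the calculation. The step as drawn is `COC(=O)Cc1ccc(-[c:5]2[n:3][n:4][n:2](C)[n:9]2)o1>>COC(=O)Cc1ccc([C:5]#[N+:9][N-:2]C)o1.[N:3]#[N:4]`. The step drawn here, read from left to right, is a loss of dinitrogen from a 2,5-disubstituted tetrazole to a nitrile imine.

The five-membered ring runs from C5 through N3, N4, N2 and N9 and closes back on C5. A methyl group stands on N2. C5 carries a furan ring, and the far side of that furan bears a methylene group with a methyl ester. Nothing is added from outside: one reactant gives two products. The two drawn breaks are C5-N3 and N2-N4, and they lift N3 and N4 out of the ring as dinitrogen. What remains is the chain of C5, N9 and N2, drawn with a triple bond between C5 and N9, a formal positive charge on N9 and a formal negative charge on N2.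

The forecaster reasoned that the ring would have to give up its stabilization before the triple bond of dinitrogen and the conjugation of the nitrile imine could pay it back. The furan ring on C5 should conjugate with the developing carbon-nitrogen triple bond and should spread charge in the forming dipole. It thought this would lower the barrier somewhat relative to an alkyl-substituted case. Both breaking bonds should stretch at the saddle point, and C5-N3 should stand slightly longer than N2-N4. The forecaster reasoned that the carbon end would be softer and that the furan ring would take up the electron reorganization first. The forecaster concluded that the ring would have to be substantially broken before the triple bond of dinitrogen could form, and that the transition state would be late. The forecaster pictured a saddle point with the product-like triple bonds already forming.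

Energies come next. The level is ωB97M-V/def2-TZVP//B3LYP-D3(BJ)/def2-SVP in the gas phase and the energies are given in electronic energy, unless something else is named; a barrier is counted from the reactant at its lowest located minimum. For the overall balance of the step, the calculation gives a 24.9 kcal/mol reaction energy in electronic energy between the separate, relaxed molecules of the two sides at ωB97M-V/def2-TZVP//B3LYP-D3(BJ)/def2-SVP in the gas phase. For the medium, going from the gas phase to the SMD (solvation model based on density) continuum model of toluene at B3LYP-D3(BJ)/def2-SVP, in electronic energy, raises the barrier, counted from the reactant at its lowest located minimum, by 2.5 kcal/mol. In the same way, going from the gas phase to the SMD (solvation model based on density) continuum model of acetonitrile at B3LYP-D3(BJ)/def2-SVP, in electronic energy, raises the barrier, counted from the reactant at its lowest located minimum, by 4.2 kcal/mol. Across the methods, with the saddle point and the minima on both sides kept as optimised at B3LYP-D3(BJ)/def2-SVP, the barrier in electronic energy above the reactant at its lowest located minimum in the gas phase comes to 44.5 kcal/mol at B3LYP-D3(BJ)/def2-SVP, 43.1 kcal/mol at B3LYP/6-31G(d), 51.7 kcal/mol at M06-2X/def2-TZVP, 50.6 kcal/mol at PBE0-D3(BJ)/def2-TZVP and 52.0 kcal/mol at ωB97M-V/def2-TZVP. The blind forecast of 41.0 kcal/mol for the barrier in electronic energy above the reactant at its lowest located minimum at ωB97M-V/def2-TZVP//B3LYP-D3(BJ)/def2-SVP in the gas phase came out 11.0 kcal/mol too low.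

The geometry of the ring is the following question. The optimised tetrazole has a C5-N3 distance of 1.36 Å at the reactant end of the path, and the saddle point has a C5-N3 distance of 1.81 Å at the transition state. The forecast of 2.08 Å for C5-N3 came out 0.27 Å too long. The second breaking bond starts from an N2-N4 distance of 1.33 Å at the reactant end of the path and stands at an N2-N4 distance of 2.09 Å at the transition state. The forecast of 1.98 Å for N2-N4 came out 0.11 Å too short, which counts as a hit. The guess that C5-N3 would stand slightly longer than N2-N4 at the saddle point did not hold: N2-N4 is the longer of the two.

How far have the electrons moved at the saddle point? Charges are IAO charges and bond orders are Wiberg bond orders in the IAO basis, at B3LYP-D3(BJ)/def2-SVP. The methylated nitrogen has a charge of 0.15 e on N2 at the reactant end of the path and a charge of -0.15 e on N2 at the transition state. The ring carbon has a charge of 0.16 e on C5 at the reactant end of the path and a charge of 0.08 e on C5 at the transition state. The departing pair of atoms has a charge of -0.22 e on N3 at the reactant end of the path and a charge of -0.07 e on N3 at the transition state, and its partner atom has a charge of -0.10 e on N4 at the reactant end of the path and a charge of -0.06 e on N4 at the transition state.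

Bond orders give the same saddle point in another form. For the breaking pair, the bond order of N2-N4 at the transition state, 0.37, is smaller than that of C5-N3, 0.53. The bonds within the two departing fragments show C5-N9 with a bond order of 1.81 at the transition state, N4-N3 with a bond order of 2.48 and N9-N2 with a bond order of 1.43. Measured against the whole change, C5-N3 has covered 60% of the way to its product bond order, and N2-N4 has covered 72% of the way to its product bond order. On average the two breaking bonds stand at 66% of their change in bond order. Along the path the bonds change in one stage. The blind forecast that the transition state would be late holds: the transition state is late.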